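Take nothing on trust and begin with what is drawn: `C[C@H]1[C@H:11](C)[NH+:8]1[O-:1]` is the starting molecule of the first reaction, and `C[C:10]12C(N)[CH:6]1[CH:4]=[N:3]2` is that of the second.

Read the first drawing atom by atom. Its ring has three atoms, two carbons and one nitrogen. Each ring carbon carries one methyl group and one hydrogen, and both carbons are drawn with a fixed configuration. The ring nitrogen N8 has four neighbours: the two ring carbons, the hydrogen H8 and the oxygen O1. N8 bears a formal plus charge and O1 a formal minus charge, which leaves the molecule neutral overall. One ring carbon is labelled C11; the other stays unlabelled, and its bond to nitrogen is still there at the end of the reaction.

Now the second drawing, checked the same way. It has two rings that share one bond. One ring has three atoms, all carbon. The other has four atoms, three carbons and one nitrogen. C10 and C6 are the two atoms common to both rings, and C10 carries a methyl group. The third carbon of the three-membered ring carries an amino group and one hydrogen. C6 carries one hydrogen and is joined to C4. C4 carries one hydrogen as well and is double-bonded to N3. N3 is joined to C10 by a single bond. Formal charges appear nowhere in this molecule.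

Where do the two molecules go? The first reaction ends at `CC([CH2:11]C)[N:8]=[O:1]`, an open chain of four carbons with a nitroso group on the second of them. Go through it bond by bond. C11-N8 breaks, and that opens the ring. N8-H8 breaks. C11-H8 forms, and H8 now stands on carbon. N8-O1 rises to a double bond, and both formal charges are gone. C11 has traded N8 for H8: its four neighbours are now two hydrogens, its methyl group and the unlabelled carbon, and C11 with that methyl group makes an ethyl group. N8 began with four neighbours and ends with two, O1 and the unlabelled carbon. That is two bonds that break, one that forms and one that changes its order, and nothing else in the molecule changes.

The second reaction ends at `C[C:10]1=[N:3][CH:4]=[CH:6]C1N`, which has a single ring of five atoms, four carbons and one nitrogen. Again, bond by bond. C10-C6, the bond shared by the two rings, breaks, and two rings become one. C4-C6 rises to a double bond. C4-N3 drops to a single bond. C10-N3 rises to a double bond. N3 keeps its two neighbours, C4 and C10, and its double bond has passed from the one to the other. The carbon with the amino group still stands between C10 and C6, and C10 still carries its methyl group. No bond forms here: one breaks and three change their order. The product has two double bonds where the start had one, and one ring where the start had two. Every hydrogen stays on the atom that held it.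

Set the two side by side and look for what is shared. Each product holds exactly the atoms of its starting molecule, six heavy atoms in the first reaction and seven in the second. Each reaction cuts a bond of a three-membered ring, and in each the cut bond ends at a carbon that carries a methyl group. Each product has a new double bond that the start did not have.

Now for what is not shared. Only the first reaction holds an oxygen and formal charges; only the second holds an amino group. The first reaction ends with no ring at all, and the second ends with one. The first reaction breaks two bonds and makes one; the second breaks one and makes none. Many such differences lie in the drawings, and each stays in view.

Check the atoms at the changing bonds once more: in the first reaction a hydrogen is among the atoms whose bonds form or break, in the second reaction none is; both start from one molecule and end as one; the two are paired because their electronic barriers lie within 5.0 kcal/mol, their heavy atoms within three, they share no molecule and are not of one class.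

Count the bonds to hydrogen off the drawings too, and count twice: the first starting molecule has nine, six on the methyl groups, two on the ring carbons and one on nitrogen; the second has eight, three on the methyl group, two on the amino group and one on each of three ring carbons.

Each barrier is counted from the minimum at the reactant end of the path; all stand at ωB97M-V/def2-TZVP on geometries from B3LYP-D3(BJ)/def2-SVP in the gas phase. A frequency calculation at B3LYP-D3(BJ)/def2-SVP gives the zero-point and thermal terms; the temperature is 298.15 K.

From electronic energy to free energy, the first reaction's barrier in kcal/mol reads 25.3 (electronic energy), 21.2 (zero-point energy added), 21.5 (enthalpy), 20.7 (free energy, harmonic, 1 atm), 20.8 (free energy, low modes after Grimme, 1 M).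

From electronic energy to free energy, the second reaction's barrier in kcal/mol reads 23.9 (electronic energy), 22.0 (zero-point energy added), 22.1 (enthalpy), 21.9 (free energy, harmonic, 1 atm), 21.9 (free energy, low modes after Grimme, 1 M).

Look at the two drawn reactions again: the first reaction has one molecule on its left and one on its right, and the second likewise.

Moving the standard state from 1 atm to 1 M leaves both free-energy barriers as they are: in each reaction one species goes in and one saddle point comes out. What is left of the last step once the standard state is set aside, +0.1 in the first reaction and 0.0 kcal/mol in the second, is the low modes' treatment after Grimme.

The first reaction's barrier is the higher by 1.4 kcal/mol in electronic energy and the lower by 1.1 kcal/mol in free energy (low modes after Grimme, 1 M): the two have changed places.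

Zero-point energy changes the first reaction's barrier less the second's by -2.2, the step to enthalpy by +0.2, the step to free energy by -0.6 and the last step by +0.1 kcal/mol: -2.5 kcal/mol in all, from +1.4 kcal/mol in electronic energy to -1.1 kcal/mol in free energy (low modes after Grimme, 1 M); a plus raises the first reaction's barrier against the second's.

Of the four steps zero-point energy moves the gap most; in 74 of every 100 pairs of this kind (a hydrogen at the changing bonds in one reaction alone; both from one molecule to one) drawn as this one is, computed alike, in which one step leads at all, the same step leads.

Adding zero-point energy moves the first reaction's barrier by -4.1 and the second reaction's by -1.9 kcal/mol: the first reaction's step is the lower by 2.2 kcal/mol.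

N8-H8 breaks in the ring-opening, and as drawn it joins H8 to the ring nitrogen, the atom that also carries O1.

The first reaction has nine modes above 2,500 cm-1 in the reactant and eight at the saddle point; the second has eight and eight; in both the first count equals the number of bonds to hydrogen atoms; the first reaction has one such mode fewer at its saddle point and one bond to hydrogen that breaks, N8-H8; the second reaction has none fewer and none that breaks.

For the bonds to hydrogen counted off both drawings, and for everything else, of the two zero-point steps the modes above 2,500 cm-1 give -4.8 in the first reaction and 0.0 kcal/mol in the second, 4.8 kcal/mol apart, the lower in the first reaction; all other modes together give +0.7 in the first and -1.9 kcal/mol in the second.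

The ring-opening moves a hydrogen from nitrogen to carbon, and in the ring-widening every hydrogen stays on its atom: in this pair, as in 79 of 100 of its kind, the lower zero-point step is that of the reaction with a hydrogen among the atoms whose bonds form or break; here every pair of the kind is counted, whichever step leads, and only the two zero-point steps are compared.

The modes above 2,500 cm-1 are the stretches of the bonds to hydrogen; in the first reaction the hydrogen whose bond breaks has no such stretch at the saddle point, and that stretch's zero-point energy comes off the barrier; the modes above 2,500 cm-1 put 4.8 kcal/mol between the two zero-point steps, and all other modes together take back 2.6 kcal/mol of it.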